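In `CC[C@@:2]1(c2c(F)c(F)c(F)c(F)c2F)[CH2:1][C:8](=O)[O:5]1>>CC[C:2](c1c(F)c(F)c(F)c(F)c1F)=[O:5].O=[C:8]=[CH2:1]`, which bonds between C1, C2, O5 and C8 have to be made and broken, and what is each molecule on the two sides?

As drawn, from left to right, this step is a [2+2] cycloreversion of a beta-lactone to a ketene and a carbonyl compound.

Two bonds break: C1-C2 and O5-C8. The drawing shows no bond between two labelled atoms that were unbonded in the reactant. What is new on the product side lies in the two ring bonds that remain: C1-C8 rises to a double bond, and C2-O5 rises to a double bond.

Now take the molecules one at a time. The reactant is `CC[C@@:2]1(c2c(F)c(F)c(F)c(F)c2F)[CH2:1][C:8](=O)[O:5]1`. Its ring has four atoms, running C2, C1, C8, O5 and back to C2. C2 carries an ethyl group and a pentafluorophenyl group, whose benzene ring bears five fluorine atoms, and C2 is a stereocentre as drawn. C1 is a methylene carbon with two hydrogens. C8 carries a carbonyl oxygen outside the ring, and O5 is the ring oxygen of this cyclic ester.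

On the right stand two separate molecules. The first, `CC[C:2](c1c(F)c(F)c(F)c(F)c1F)=[O:5]`, is a ketone with C2 as its carbonyl carbon and O5 as its oxygen, and the stereocentre is gone. The second, `O=[C:8]=[CH2:1]`, is the ketene, with three heavy atoms in a row: the methylene end C1, then C8, then the oxygen that C8 carried in the ring.

The two levels differ in how the energy is computed, not in the structures: the geometries are those of B3LYP-D3(BJ)/def2-SVP; reaction energies are differences between the separate, relaxed molecules of the two sides; the energies are electronic, in the gas phase. This step's reaction energy reads 22.2 kcal/mol at B3LYP/def2-SVP and 28.8 kcal/mol at B3LYP-D3(BJ)/def2-SVP: a shift of +6.6 kcal/mol. Within the class, over 167 counted steps, the same change of level shifts the reaction energy by +5.4 kcal/mol in the median, by +3.8 kcal/mol to +6.6 kcal/mol in eight of ten; this step, one of those counted, lies at the upper end of that span. With a further step of this class in hand, its reaction energy at B3LYP/def2-SVP plus 5.4 kcal/mol stands for the one at B3LYP-D3(BJ)/def2-SVP, usually to within 1.6 kcal/mol (how far that span reaches from its median); that margin is on the change of level alone. For this step the rule yields 22.2 kcal/mol plus 5.4 kcal/mol, that is 27.6 kcal/mol, where B3LYP-D3(BJ)/def2-SVP gives 28.8 kcal/mol, 1.2 kcal/mol away, inside the margin.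

How often such an estimate holds was counted on some computed cases of the class; for further cases it may hold less often.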